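`C[N+:1]([C-:3](c1cccc(F)c1)[CH:7]=[CH2:4])=[CH2:5]>>C[N:1]1[C:3](c2cccc(F)c2)=[CH:7][CH2:4][CH2:5]1`

`C[N+:1]([C-:3](c1ccccc1F)[CH:7]=[CH2:4])=[CH2:5]>>C[N:1]1[C:3](c2ccccc2F)=[CH:7][CH2:4][CH2:5]1`

The pair shown is made of two reactions of a single class: each time, from left to right as drawn, a 1,5-electrocyclisation of a C-vinyl azomethine ylide.

The single change between the two structures is the place of one fluorine atom on the aryl ring: in the 3-fluorophenyl member it stands four bonds from C3, in the 2-fluorophenyl member three bonds from C3. On the left-hand side of each reaction stands an open chain with a formal positive charge on N1 and a formal negative charge on C3. N1 is double-bonded to the methylene end C5, and C3 carries a vinyl group made up of C7 and C4. On the right-hand side stands a neutral five-membered ring of N1, C3, C7, C4 and C5. The right-hand side has one bond that the left-hand side lacks: C5-C4, the new bond that closes the ring. No connection between atoms is gone. N1-C5 drops to a single bond, C7-C4 drops to a single bond, and C3-C7 rises to a double bond. The formal charges are gone as well. On each side of each reaction the aryl ring is bonded to C3, an atom whose bonds change, and the fluorine atom stands further off, on that ring.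

Right-hand side less left-hand side, taken between the reactant and the product, each at its lowest located minimum: that is either member's reaction energy; two reaction energies within 1.0 kcal/mol of each other are too close to call; otherwise the more negative one is named as the lower; the level B3LYP-D3(BJ)/def2-SVP and electronic energy are common to the four reaction energies; structures are not part of the comparison: reactants and products are the gas-phase ones in both media.

The 3-fluorophenyl member has a reaction energy of -38.3 kcal/mol in the gas phase, the 2-fluorophenyl member one of -36.6 kcal/mol; the difference comes to 1.7 kcal/mol, and the lower value belongs to the 3-fluorophenyl member.

In a conductor-like polarizable continuum model of acetonitrile, -36.7 kcal/mol is computed as the reaction energy of the 3-fluorophenyl member, -35.7 kcal/mol as that of the 2-fluorophenyl member; the two differ by 1.0 kcal/mol: too close to call.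

Run the 2-fluorophenyl member's reaction forwards and the 3-fluorophenyl member's backwards, on paper: the energy of that exchange is the 2-fluorophenyl member's reaction energy less the 3-fluorophenyl member's.

The shifts from the gas phase to the conductor-like model of acetonitrile are +1.6 kcal/mol (the 3-fluorophenyl member) and +0.9 kcal/mol (the 2-fluorophenyl member): the difference goes from +1.7 kcal/mol to +1.0 kcal/mol, a change of 0.7 kcal/mol.

For this class the count runs over 154 pairs, which draw on 112 reactions: the median sizes are 1.5 kcal/mol for the shift of a reaction energy and 0.7 kcal/mol for the change of a difference; in eight pairs out of ten the change stays at 1.6 kcal/mol or less; ranking is possible in the gas phase for 132 pairs: in the conductor-like model of acetonitrile the ranking comes out the same in 118, opposite in 1, too close to call in 13; this pair was itself counted for the class.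

Looking ahead to the next pair of this class, no correction is applied: the difference in the gas phase is taken over in the conductor-like model of acetonitrile, and eight times out of ten that misses by 1.6 kcal/mol or less; of the 132 ranked pairs the ranking survives in 118; one reaction energy alone shifts by 1.5 kcal/mol in the median, at least double the 0.7 kcal/mol of a difference; the accuracy of the continuum model is not what these counts test.

For this pair the rule is off by 0.7 kcal/mol, a miss within the 1.6 kcal/mol that covers eight pairs in ten; and a ranking is possible in the gas phase (the 3-fluorophenyl member lower) but not in the conductor-like model of acetonitrile.

How often such an estimate holds was counted on some computed cases of the class; for further cases it may hold less often.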